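A forecaster seeing only the structures of `COC(=O)[C:4]1=[C:5](N(C)C(C)=O)[C@@H:3]2O[C@H:6]1[CH:2]=[CH:9]2>>COC(=O)[C:4]#[C:5]N(C)C(C)=O.o1[cH:3][cH:9][cH:2][cH:6]1` would first ask what the two fragments stand to gain on separation. The step drawn here, read from left to right, is a retro-Diels-Alder loss of an alkyne from a 7-oxanorbornadiene to a furan. In the reactant `COC(=O)[C:4]1=[C:5](N(C)C(C)=O)[C@H:3]2[CH:9]=[CH:2][C@@H:6]1O2`, the bridgehead carbons C3 and C6 are joined through the ring oxygen, through the alkene bridge C2-C9 and through the alkene bridge C4-C5. C4 bears the ester group, and C5 bears the nitrogen of the acetamide unit. As drawn, C3-C5 and C6-C4 break. The atoms C3, C9, C2 and C6 leave with the oxygen as the furan `c1ccoc1`, and C4 and C5 stay joined in the alkyne `COC(=O)C#CN(C)C(C)=O`.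

The forecaster reasoned that the furan and the alkyne would each be stabilised on release. It reasoned that the nitrogen at C5 would donate into the triple bond and that the ester group at C4 would accept from it. That complementarity should lower the barrier relative to a plain alkyne. The forecaster expected the developing triple bond to be polarised already at the transition state. It concluded that the free-energy barrier should be that of a thermally accessible step that would not be spontaneous at room temperature.

The forecaster assumed that the two breaking bonds would not lengthen in step. It mistook C4, with the ester group, for the electrophilic carbon, which in this alkyne is C5, and so reasoned that in the forward sense the furan would bond first to C4. The bond to C5 would form later and would be the longer of the two. Read in reverse, C3-C5 should be more advanced in breaking than C6-C4. Both should lie beyond a normal single bond and still be clearly interacting. The forecaster expected the furan ring and the triple bond to be only partly developed. It concluded that the transition state should stand centrally between reactant and products, since the fragments would remain bound by residual overlap.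

The calculation can now be taken up, with the energies at the start. The level is PBE0-D3(BJ)/def2-TZVP//B3LYP-D3(BJ)/def2-SVP in the gas phase and the energies are given in free energy (harmonic, 1 M), unless something else is named; a barrier is counted from the reactant at its lowest located minimum. The step as a whole carries a reaction energy of 7.2 kcal/mol in free energy (harmonic, 1 M) between the separate, relaxed molecules of the two sides at PBE0-D3(BJ)/def2-TZVP//B3LYP-D3(BJ)/def2-SVP in the gas phase. The height of the saddle point has been evaluated with several methods. Keeping the structures of the saddle point and of the minima on both sides as B3LYP-D3(BJ)/def2-SVP gave them, the barrier in free energy (harmonic, 1 M) above the reactant at its lowest located minimum in the gas phase is 32.1 kcal/mol at B3LYP-D3(BJ)/def2-SVP, 33.4 kcal/mol at B3LYP-D3(BJ)/6-31G(d), 37.4 kcal/mol at PBE0-D3(BJ)/def2-SVP, 39.1 kcal/mol at ωB97X-D/def2-TZVP and 37.1 kcal/mol at PBE0-D3(BJ)/def2-TZVP. The blind forecast of 27.0 kcal/mol for the barrier in free energy (harmonic, 1 M) above the reactant at its lowest located minimum at PBE0-D3(BJ)/def2-TZVP//B3LYP-D3(BJ)/def2-SVP in the gas phase was 10.1 kcal/mol too low.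

Continuum media were also applied to this step. Going from the gas phase to the SMD (solvation model based on density) continuum model of acetonitrile at B3LYP-D3(BJ)/def2-SVP, in electronic energy, raises the barrier, counted from the reactant at its lowest located minimum, by 1.4 kcal/mol. Going from the gas phase to the SMD (solvation model based on density) continuum model of toluene at B3LYP-D3(BJ)/def2-SVP, in electronic energy, moves the barrier, counted from the reactant at its lowest located minimum, by 0.9 kcal/mol, which counts as about the same.

From the energies the discussion passes to the geometry of the saddle point, which has a single imaginary frequency of 414i cm-1. Take the bond between C3 and C5. The path opens with C3-C5 measuring 1.57 Å at the reactant end of the path and arrives at C3-C5 measuring 2.47 Å at the transition state. The forecast of 2.35 Å for C3-C5 was 0.12 Å too short, which counts as a hit. The bond between C6 and C4 comes next. Here the reactant end supplies C6-C4 measuring 1.55 Å at the reactant end of the path, and the saddle point supplies C6-C4 measuring 1.94 Å at the transition state. The forecast of 2.15 Å for C6-C4 was 0.21 Å too long. The motion across the saddle point can also be read bond by bond. C3-C5 makes up 33% of the stretching of the two breaking bonds in the imaginary mode, and C6-C4 makes up 67% of the stretching of the two breaking bonds in the imaginary mode.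

Lengths alone leave the electronic state of these bonds open. Charges are IAO charges and bond orders are Wiberg bond orders in the IAO basis, at B3LYP-D3(BJ)/def2-SVP. For the two breaking bonds, the bond order of C3-C5 at the transition state, 0.26, is smaller than that of C6-C4, 0.47. Within the departing ring the saddle point has a bond order of 1.38 for C3-C9 at the transition state, a bond order of 1.26 for C2-C6 and a bond order of 1.50 for C9-C2. The two alkyne carbons share a bond order of 2.09 for C4-C5. Along the path the bonds change in one stage.

How far have the breaking bonds come at the saddle point? C3-C5 has covered 72% of the way to its product bond order at the transition state, and C6-C4 has covered 50% of the way to its product bond order. At the transition state, C6-C4 is less advanced than C3-C5. The two breaking bonds have made 61% of their change in bond order on average at the transition state. The blind forecast that the transition state would be central does not hold: the saddle point is late.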